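Bonds to make and break in `CO[C:9]1=[CH:4]CCC[C@@H:5]1[N:1]=[N+:2]=[N-:3]>>CO[C:9]1=[CH:5]CCC[C@H:4]1[N:3]=[N+:2]=[N-:1]`: N3-C4 forms, N1-C5 breaks. As drawn, from left to right, this step is a [3,3]-sigmatropic shift of an allylic azide (Winstein rearrangement). The two sides of this step are mirror images of one molecule, which a drawing without stereo marks does not show: the step is degenerate.

Now the drawn structures. The ring has six carbon atoms. The methoxy group sits on C9, and C9 is bonded to both C4 and C5, so the azide group leaves one neighbour of C9 and arrives at the other. C9-C4 drops to a single bond and C5-C9 rises to a double bond. The azide chain is drawn with two double bonds on both sides, and its ends swap roles: N1 is the atom bonded to carbon on the left, N3 the one on the right.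

Open questions. Does the path pass through an intermediate? How stretched are N3-C4 and N1-C5 at the saddle point, and which has come further? How high is the climb, and where does the step end?

As for the shape of the profile, the path runs in one stage. The optimised structure has 2.14 Å for N3-C4 and 2.24 Å for N1-C5 at the transition state. For scale, the two ends of the path have N1-C5 measuring 1.48 Å at the reactant end of the path and N3-C4 measuring 1.48 Å at the product end of the path.

Convention for everything on bond change and charge: by bond order is meant the Wiberg bond order in the IAO basis, by charge the IAO charge, at B3LYP-D3(BJ)/def2-SVP. N1-C5 has covered 69% of the way to its product bond order at the transition state, while N3-C4 has covered 37% of the way to its product bond order. Along the path N3-C4 lags behind N1-C5. The two forming and breaking bonds have made 53% of their change in bond order on average at the transition state, and the transition state is central. The carbon frame has C5-C9 with a bond order of 1.40 at the transition state and C9-C4 with a bond order of 1.35. The azide chain has N1-N2 with a bond order of 1.94 and N2-N3 with a bond order of 1.86.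

What happens to the charges on the pair N3 and C4? The calculation goes from a charge of -0.20 e on N3 at the reactant end of the path to a charge of -0.34 e on N3 at the transition state. For the carbon partner it goes from a charge of -0.24 e on C4 at the reactant end of the path to a charge of -0.08 e on C4 at the transition state.

Now the height of the climb. Barriers are counted from the reactant at its lowest located minimum; unless something else is named they are given in electronic energy, in the gas phase, at ωB97M-V/def2-TZVP//B3LYP-D3(BJ)/def2-SVP. The calculation gives a barrier of 31.6 kcal/mol in electronic energy above the reactant at its lowest located minimum at ωB97M-V/def2-TZVP//B3LYP-D3(BJ)/def2-SVP in the gas phase. What does a continuum solvent do to this climb? Going from the gas phase to the SMD (solvation model based on density) continuum model of acetonitrile at B3LYP-D3(BJ)/def2-SVP, in electronic energy, lowers the barrier, counted from the reactant at its lowest located minimum, by 2.9 kcal/mol. For the end of the step, the calculation has a reaction energy in electronic energy between the separate, relaxed molecules of the two sides at ωB97M-V/def2-TZVP//B3LYP-D3(BJ)/def2-SVP in the gas phase that comes to 0.0 kcal/mol.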